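On the left of `C=[C:7]=[N:3][C:6](O)=[C:5](C)C>>C=[C:7]1[N:3]=[C:6](O)[C:5]1(C)C`, a hydroxyl group sits on C6, two methyl groups sit on C5, and C7 carries a methylene end. A carbon-carbon bond forms, a carbon-nitrogen single bond becomes a double bond, a carbon-carbon double bond becomes a single bond and a carbon-nitrogen double bond becomes a single bond: this step and the other members of its class, steps that start from one molecule, taken from a public data set and computed anew, share this pattern of bonds. For the class it counts which bonds change and which of them share an atom, nothing else in the molecule; no member has more than 10 non-hydrogen atoms.

The reactant is one open-chain molecule, with a ketenimine and an enol in the same structure. C7 is the middle carbon of a cumulated unit, with one double bond to the methylene carbon and another to N3. N3 carries no hydrogen and is joined by a single bond to C6. C6 holds the hydroxyl group and a double bond to C5, and C5 has no hydrogen either.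

The step ties together the two ends of the chain C7, N3, C6, C5. The C5-C7 bond forms between the middle carbon of the cumulated unit and the carbon with the two methyl groups. C6-C5 drops to a single bond, C6-N3 rises to a double bond, and N3-C7 drops to a single bond. At the saddle point the reacting atoms form a ring of four atoms.

The product has a new four-membered ring. In it, C5 bears two methyl groups and two ring carbons, C6 bears the hydroxyl group and a double bond to N3, and C7 bears an exocyclic methylene.

Electronic energies in the gas phase, barriers from the minimum at the reactant end of the path; both levels on geometries from B3LYP-D3(BJ)/def2-SVP. Between M06-2X/def2-TZVP and ωB97M-V/def2-TZVP this step's barrier moves by -2.1 kcal/mol: from 33.3 kcal/mol to 31.2 kcal/mol. Its class, 289 steps computed alike, has a median of -2.1 kcal/mol for that change, with eight of ten from -2.8 kcal/mol to -1.5 kcal/mol: this step lies inside that span. For a next step of this class computed alike, add the class's median to its barrier at M06-2X/def2-TZVP and allow 0.7 kcal/mol either way for the barrier at ωB97M-V/def2-TZVP: eight of ten or more of the counted steps lay inside. With nothing added this step's barriers at M06-2X/def2-TZVP and at ωB97M-V/def2-TZVP lie 2.1 kcal/mol apart; adding the median gives 31.2 kcal/mol and leaves 0.0 kcal/mol: within the allowance. This step is itself among the 289 steps counted.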